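In `C[C@:1]1([N+](=O)[O-])[CH:7]=[CH:2][CH2:8]1>>C/[C:1]([N+](=O)[O-])=[CH:7]/[CH:2]=[CH2:8]`, C1 carries a methyl group and a nitro group. C1 is a ring atom as well, bonded to C7 and C8, and it is drawn as a stereocentre. Next to it, C7 bears one hydrogen and is double-bonded to C2, which also bears one hydrogen. C8 is a methylene carbon with two hydrogens, bonded to C1 and C2. The ring as drawn holds four carbons. The nitro group is attached through its nitrogen, which bears a formal plus charge, and one of its oxygens bears a formal minus charge.

As drawn, from left to right, this step is an electrocyclic ring opening of a cyclobutene.

The methyl group and the nitro group keep their places on C1, and the drawn changes all lie within the four ring carbons. C1-C8 breaks: this is the single bond joining the substituted carbon to the methylene carbon. C1-C7 rises to a double bond. C2-C8 rises to a double bond. C7-C2 drops to a single bond. No new bond joins two atoms that were apart in the reactant, and the two sides hold the same atoms, which makes them isomers.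

The product is an open-chain diene. C1 is now a double-bond carbon bearing the methyl and nitro groups, and C8 is a methylene end. The drawn stereocentre is gone, and a drawn geometry at the C1-C7 double bond stands in its place.

Both barriers are electronic energies in the gas phase, counted from the reactant at its lowest located minimum, on geometries from B3LYP-D3(BJ)/def2-SVP. At M06-2X/def2-TZVP this step's barrier is 38.9 kcal/mol, at ωB97M-V/def2-TZVP 39.6 kcal/mol: a move by +0.7 kcal/mol. For that change the class's median is +0.3 kcal/mol over 208 steps computed alike; eight of ten lie between 0.0 kcal/mol and +0.9 kcal/mol; this step lies inside that span. The class's median move, +0.3 kcal/mol, is small: what counts on a next step of this class computed alike is the allowance: the barrier at M06-2X/def2-TZVP with the median added came within 0.6 kcal/mol of the barrier at ωB97M-V/def2-TZVP in eight of ten or more of these steps. Tried on this step: 39.2 kcal/mol expected, 39.6 kcal/mol found at ωB97M-V/def2-TZVP: off by 0.4 kcal/mol, inside the allowance.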